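What the forecaster could see was the drawing: the structures, the list of bonds that change, the level and the medium. What it could not see was any number from the calculation. The step as drawn is `CC[C@H:2]1[C:5](=O)[CH:6]=[C:7]1Cl>>CC/[CH:2]=[C:7](\Cl)[CH:6]=[C:5]=O`. The step drawn here, read from left to right, is an electrocyclic ring opening of a cyclobutenone to a vinylketene.

The left-hand molecule holds a four-membered carbon ring with a ketone in it. The ethyl group stands on C2, which also has one hydrogen. The chlorine stands on C7, the carbonyl oxygen stands on C5, and C6 and C7 share the double bond of the ring. Reading across the arrow, C5-C2 breaks, C5-C6 rises to a double bond, C7-C2 rises to a double bond, and C6-C7 drops to a single bond. Count the atoms on each side and nothing is lost or gained: the ring has simply become an open chain. On the right the ethyl group still stands on C2, C7 keeps its chlorine, and C6 links C7 to C5. The oxygen stays on C5, which ends up in the ketene with double bonds on both sides. Three questions stand before any number: how high is the climb, how long is C5-C2 at the top, and where on the path does the top lie?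

From those drawings the forecaster reasoned toward a barrier. It reasoned that the ring bond must be largely broken before the new double bonds and the ketene pay anything back. It thought that the ethyl group on C2 should ease the climb. It thought that the chlorine on C7 should ease it further through its link to the forming C7-C2 double bond. The forecaster expected the step to be roughly level or uphill in enthalpy, so the transition state should stand in the middle of the path. The forecaster pictured C5-C2 at that point as stretched clearly past a normal single bond and still short of cleaved.

Now the calculation, and a synthetic chemist looks at the ring bond straight away. The optimised structures have C5-C2 at 1.57 Å at the reactant end of the path and C5-C2 at 2.10 Å at the transition state. The forecast of 2.12 Å for C5-C2 came out 0.02 Å too long, which counts as a hit.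

The other bonds of the step need a measure of their own. The charges are IAO charges and the bond orders are of Wiberg's kind, in the IAO basis. On that measure the ring bond keeps a C5-C2 bond order of 0.42 at the transition state, and C5-C2 stands at 56% of its change in bond order. The three remaining bonds of the chain show a C5-C6 bond order of 1.32, a C7-C2 bond order of 1.30 and a C6-C7 bond order of 1.39. The blind forecast that the transition state would be central holds: this is a central transition state. Along the path the bonds change in one stage.

The charges at the two ends of the ring bond come next. At the carbonyl end the charge goes from 0.38 e on C5 at the reactant end of the path to 0.40 e on C5 at the transition state. At the ethyl end it goes from -0.15 e on C2 at the reactant end of the path to -0.21 e on C2 at the transition state.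

That leaves the energy of the step. Energies are given in free energy (low modes after Grimme, 1 M) at B3LYP-D3(BJ)/def2-SVP in the gas phase, unless something else is named, and a barrier is counted from the minimum at the reactant end of the path. The calculation assigns the step a -3.7 kcal/mol reaction energy in free energy (low modes after Grimme, 1 M) between the minima at the two ends of the path at B3LYP-D3(BJ)/def2-SVP in the gas phase.

Then the climb itself, beginning with four continuum treatments of the surroundings. In the first, going from the gas phase to a conductor-like polarizable continuum model of acetonitrile at B3LYP-D3(BJ)/def2-SVP, in electronic energy, raises the barrier, counted from the reactant at its lowest located minimum, by 1.4 kcal/mol. In the second, going from the gas phase to the SMD (solvation model based on density) continuum model of acetonitrile at B3LYP-D3(BJ)/def2-SVP, in electronic energy, raises the barrier, counted from the reactant at its lowest located minimum, by 1.7 kcal/mol. In the third, going from the gas phase to a conductor-like polarizable continuum model of toluene at B3LYP-D3(BJ)/def2-SVP, in electronic energy, moves the barrier, counted from the reactant at its lowest located minimum, by 0.7 kcal/mol, which counts as about the same. In the fourth, going from the gas phase to the SMD (solvation model based on density) continuum model of toluene at B3LYP-D3(BJ)/def2-SVP, in electronic energy, raises the barrier, counted from the reactant at its lowest located minimum, by 1.1 kcal/mol.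

Three further single-point checks follow, all on the same geometries. One check has a barrier in free energy (low modes after Grimme, 1 M) above the minimum at the reactant end of the path at B3LYP-D3(BJ)/def2-TZVP//B3LYP-D3(BJ)/def2-SVP in the gas phase that comes to 19.5 kcal/mol. A second has a barrier in free energy (low modes after Grimme, 1 M) above the minimum at the reactant end of the path at M06-2X/def2-TZVP//B3LYP-D3(BJ)/def2-SVP in the gas phase that comes to 23.5 kcal/mol. A third has a barrier in free energy (low modes after Grimme, 1 M) above the minimum at the reactant end of the path at ωB97X-D/def2-SVP//B3LYP-D3(BJ)/def2-SVP in the gas phase that comes to 26.2 kcal/mol. The working figure is a barrier in free energy (low modes after Grimme, 1 M) above the minimum at the reactant end of the path at B3LYP-D3(BJ)/def2-SVP in the gas phase that comes to 20.9 kcal/mol. The blind forecast of 27.0 kcal/mol for the barrier in free energy (low modes after Grimme, 1 M) above the minimum at the reactant end of the path at B3LYP-D3(BJ)/def2-SVP in the gas phase came out 6.1 kcal/mol too high.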